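How high is the barrier of this step, and how far does the number differ from one level of theory to the next?

Begin with the ring of atoms in which the bonds change, and read it off the reaction as drawn: `Cl/[CH:8]=[CH:7]/[CH:3]=[CH2:5].Fc1cc(F)cc(C[CH:2]=[O:1])c1>>Fc1cc(F)cc(C[C@H:2]2[CH2:5][CH:3]=[CH:7][C@@H:8](Cl)[O:1]2)c1`.

At the saddle point the reacting atoms form a ring of six: C5, C3, C7, C8, O1 and C2. The transition state is endo. Take the drawn structures in turn. In the chain, C5 is doubly bonded to C3, C3 singly to C7, and C7 doubly to C8, which carries the chlorine. In the other molecule, C2 is doubly bonded to O1, and C2 also carries the methylene link to the difluorinated benzene ring.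

As drawn, from left to right, this step is a hetero-Diels-Alder reaction of a diene with a heterodienophile.

Now follow the bonds. Two bonds form: C5-C2 and C8-O1. C3-C7 rises to a double bond. C5-C3 and C7-C8 each drop to a single bond, and C2-O1 drops to a single bond too. C8 keeps its chlorine, and C2 keeps its side chain.

The saddle point and the minima on both sides were optimised at B3LYP-D3(BJ)/def2-SVP. Every other level here is a single point on those geometries. That leaves two open questions. What barrier does each level give for this saddle point? And what reaction energy goes with it?

What follows is electronic energy at B3LYP-D3(BJ)/def2-SVP in the gas phase, with each barrier counted from the separated molecules, wherever nothing else is named. The optimised saddle point comes with a 15.2 kcal/mol barrier in electronic energy above the separated molecules at B3LYP-D3(BJ)/def2-SVP in the gas phase. For the whole step, the calculation finds a reaction energy that comes to -32.3 kcal/mol in electronic energy between the separate, relaxed molecules of the two sides at B3LYP-D3(BJ)/def2-SVP in the gas phase.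

The level that keeps the basis set of the optimisation yields an 18.8 kcal/mol barrier in electronic energy above the separated molecules at ωB97X-D/def2-SVP//B3LYP-D3(BJ)/def2-SVP in the gas phase. Its figure for the whole step is a reaction energy that comes to -37.3 kcal/mol in electronic energy between the separate, relaxed molecules of the two sides at ωB97X-D/def2-SVP//B3LYP-D3(BJ)/def2-SVP in the gas phase. Set against B3LYP-D3(BJ)/def2-SVP, ωB97X-D/def2-SVP//B3LYP-D3(BJ)/def2-SVP raises the barrier, counted from the separated molecules, by 3.6 kcal/mol; both barriers are in electronic energy in the gas phase.

The next basis set of that family comes with a 22.9 kcal/mol barrier in electronic energy above the separated molecules at ωB97X-D/def2-TZVP//B3LYP-D3(BJ)/def2-SVP in the gas phase. Beside it stands a reaction energy that comes to -30.6 kcal/mol in electronic energy between the separate, relaxed molecules of the two sides at ωB97X-D/def2-TZVP//B3LYP-D3(BJ)/def2-SVP in the gas phase. Set against B3LYP-D3(BJ)/def2-SVP, ωB97X-D/def2-TZVP//B3LYP-D3(BJ)/def2-SVP raises the barrier, counted from the separated molecules, by 7.7 kcal/mol; both barriers are in electronic energy in the gas phase.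

One basis set remains, from another family, and the same saddle point there has a 20.4 kcal/mol barrier in electronic energy above the separated molecules at ωB97X-D/6-311+G(d,p)//B3LYP-D3(BJ)/def2-SVP in the gas phase. For reactants and product, this single point gives a reaction energy that comes to -32.7 kcal/mol in electronic energy between the separate, relaxed molecules of the two sides at ωB97X-D/6-311+G(d,p)//B3LYP-D3(BJ)/def2-SVP in the gas phase. Set against B3LYP-D3(BJ)/def2-SVP, ωB97X-D/6-311+G(d,p)//B3LYP-D3(BJ)/def2-SVP raises the barrier, counted from the separated molecules, by 5.2 kcal/mol; both barriers are in electronic energy in the gas phase.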